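The substrate `COC(=O)[C:4]1([C:5](=[O:9])[N-:7][O:2][C:8](C)=O)CCC1` is built on a four-membered carbon ring. One ring carbon, C4, bears both the methyl ester group and the carbonyl carbon C5. C5 carries O9 and the formally negative nitrogen N7, and N7 in turn is bonded to O2, the oxygen that links it to the acetyl carbon C8. The formal charge and the bond to the departing oxygen sit on one atom. As drawn, the whole change reads `COC(=O)[C:4]1([C:5](=[O:9])[N-:7][O:2][C:8](C)=O)CCC1>>COC(=O)[C:4]1([N:7]=[C:5]=[O:9])CCC1.C[C:8](=O)[O-:2]`. As drawn, from left to right, this step is a Lossen rearrangement of an O-acyl hydroxamate anion to an isocyanate and a carboxylate ion.

Three bonds are at stake in the drawing: C4-N7 forms, C4-C5 breaks and N7-O2 breaks. The ring carbon C4 passes from C5 to N7, taking its ring and ester group along, and O2 departs with the acetyl part as `CC(=O)[O-]`, leaving `COC(=O)[C:4]1([N:7]=[C:5]=[O:9])CCC1`. Several things are open here. Does the nitrogen-oxygen bond give way ahead of the arrival of C4 at N7, or the reverse? How stretched are the three bonds at the saddle point, and where between reactant and product does it lie? Which atom takes up the negative charge? How high is the climb, and where does the step end?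

The charges are IAO charges and the bond orders are of Wiberg's kind, in the IAO basis, at B3LYP-D3(BJ)/ma-def2-SVP (with p functions on hydrogen). The optimised transition state has lengths of 2.11 Å for C4-N7 and 1.83 Å for C4-C5 and 2.13 Å for N7-O2 at the transition state; the two bonds that break start from C4-C5 measuring 1.55 Å at the reactant end of the path and N7-O2 measuring 1.45 Å. How far has each bond come by this point? N7-O2 stands at 71% of its change in bond order at the transition state, whereas C4-N7 stands at 25% of its change in bond order. For the carbon-carbon bond, C4-C5 stands at 48% of its change in bond order. As for the sequence, along the path N7-O2 changes before C4-N7. The calculation assigns the saddle point a synchronicity of 0.76 at the transition state. The path runs in one stage, and the transition state is central.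

Now the charge. The computed structures have O2 with a charge of -0.28 e at the reactant end of the path and O2 with a charge of -0.58 e at the transition state. For the nitrogen, the same two points give N7 with a charge of -0.40 e at the reactant end of the path and N7 with a charge of -0.30 e at the transition state.

That leaves the energy of the step. Unless the sentence names something else, read every energy as electronic energy with zero-point energy at ωB97X-D/def2-TZVP on geometries from B3LYP-D3(BJ)/ma-def2-SVP (with p functions on hydrogen) in a conductor-like polarizable continuum model of water and every barrier as measured from the minimum at the reactant end of the path; the geometries were optimised in that medium too. The climb to the saddle point comes out as a barrier of 29.0 kcal/mol above the minimum at the reactant end of the path, in electronic energy with zero-point energy at ωB97X-D/def2-TZVP//B3LYP-D3(BJ)/ma-def2-SVP (with p functions on hydrogen) in a conductor-like polarizable continuum model of water. For the end of the step, the calculation gives a reaction energy of -33.1 kcal/mol between the minima at the two ends of the path, in electronic energy with zero-point energy at ωB97X-D/def2-TZVP//B3LYP-D3(BJ)/ma-def2-SVP (with p functions on hydrogen) in a conductor-like polarizable continuum model of water.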